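At the reactant end of the path stands `O([O-:3])[N+:4](=[CH2:5])[CH3:8]`. The nitrogen N4 bears a formal positive charge and holds three neighbours: the methylene carbon C5 through a double bond, the methyl carbon C8 through a single bond, and an oxygen atom. That oxygen carries the terminal O3, which bears the formal negative charge.

The product is `O([O:3][CH3:8])[N:4]=[CH2:5]`. Here the methyl group sits on O3, and N4 is neutral with two neighbours left. So the methyl carbon changes its partner: C8-O3 forms and C8-N4 breaks. The atoms that take part are C8, N4, the oxygen between, and O3, and at the transition state the reacting atoms form a ring of four atoms.

Three things are open. How high is the barrier? Where on the path does the transition state lie? And how do the two bonds of C8 stand at the points along the way?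

Some conventions come ahead of any number. For the energies, barriers are counted from the minimum at the reactant end of the path; unless something else is named they are given in electronic energy, in the gas phase, at B3LYP-D3(BJ)/def2-SVP. For the bonds, the charges are IAO charges and the bond orders are of Wiberg's kind, in the IAO basis.

What does the path look like as a whole? According to the calculation, the path runs in one stage.

Now the walk begins. The thing to watch is the methyl carbon and its two distances, the one to the nitrogen that holds it and the one to the terminal oxygen that is to receive it. On the climb, 23% into the stretch of the path in which the bonds change, the electronic energy at B3LYP-D3(BJ)/def2-SVP in the gas phase stands at 29.9 kcal/mol above the minimum at the reactant end of the path; C8-O3 is 2.20 Å long (bond order 0.19), C8-N4 is 1.83 Å long (0.71).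

Where is the top? The computed path shows that the transition state lies at 44% of the stretch of the path in which the bonds change. In terms of the bonds, judged by how far the bond changes have come, the transition state is central.

How do the two bonds of the methyl carbon pass their midpoints? For the bond to nitrogen, C8-N4 reaches half of its change at 40% of the stretch of the path in which the bonds change. For the bond to oxygen, C8-O3 reaches half of its change at 48% of that stretch.

How high is the top? The path's own level yields a barrier in electronic energy above the minimum at the reactant end of the path at B3LYP-D3(BJ)/def2-SVP in the gas phase that comes to 37.9 kcal/mol. A single-point energy on the same geometries gives a barrier in electronic energy above the minimum at the reactant end of the path at ωB97M-V/def2-TZVP//B3LYP-D3(BJ)/def2-SVP in the gas phase that comes to 36.6 kcal/mol.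

What remains is the side of the path beyond the top, toward the product. The same two distances of the methyl carbon are the ones to look at again, with the energy beside them. On that side, 73% into the stretch of the path in which the bonds change, the electronic energy at B3LYP-D3(BJ)/def2-SVP in the gas phase stands at 21.9 kcal/mol above the minimum at the reactant end of the path; C8-O3 is 1.81 Å long (bond order 0.77), C8-N4 is 2.20 Å long (0.14).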